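`C[C@@:1]1(c2ccccc2)[CH:6]=[CH:2][CH2:9][S:7]1(=O)=O`

The bonds to keep an eye on are C1-S7, C9-S7, C1-C6, C2-C9 and C6-C2, in `C[C@@:1]1(c2ccccc2)[CH:6]=[CH:2][CH2:9][S:7]1(=O)=O>>C/[C:1](c1ccccc1)=[CH:6]/[CH:2]=[CH2:9].O=[S:7]=O`. As drawn, from left to right, this step is a cheletropic loss of sulfur dioxide from a 3-sulfolene to a diene.

I read a drawing like this by walking round the ring. The reactant `C[C@@:1]1(c2ccccc2)[CH:6]=[CH:2][CH2:9][S:7]1(=O)=O` is a five-membered ring of four carbons and one sulfur. Starting at the sulfur, S7 is bonded to C1, C1 to C6, C6 to C2 by the one carbon-carbon double bond of the ring, C2 to C9, and C9 back to S7. S7 also carries two oxygens, each on a double bond, and they stay on it throughout. The sulfur and its two oxygens leave as `O=S=O`, sulfur dioxide.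

C1-S7 breaks. C9-S7 breaks. No two atoms that were apart in the reactant end up bonded in the products. The four carbons stay in one chain, C1, C6, C2, C9, and what changes along that chain is where the double bonds sit. C1-C6 rises to a double bond, C2-C9 rises to a double bond, and C6-C2 drops to a single bond. That leaves the diene `[CH2:9]=[CH:2]/[CH:6]=[C:1](/C)c1ccccc1`, with its two double bonds joined through C6-C2. Counting hydrogens as a check, every carbon keeps the ones it had.

Now for what sits on these atoms. C1 carries a methyl group and a phenyl group besides its two ring bonds, so it has no hydrogen, and with four different groups on it, it is drawn with a defined handedness. C6 and C2 each carry one hydrogen. C9 carries two hydrogens, and in the diene it is the methylene end. In the diene, C1 is a carbon of a double bond that still holds its methyl and phenyl groups, so the handedness at that atom is gone, and the double bond at that end is drawn with one defined geometry. The two bonds to sulfur therefore differ as drawn: C1-S7 runs to a carbon with methyl and phenyl on it, and C9-S7 runs to a carbon with two hydrogens on it.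

Energies are electronic, at B3LYP-D3(BJ)/def2-SVP in the gas phase, counted from the minimum at the reactant end of the path; how far a bond has come means the share made of its change in Wiberg bond order between the path's two ends. 17.4 kcal/mol up to the saddle point, -1.2 kcal/mol from end to end of the path. The saddle point has C1-S7 at 2.49 Å (bond order 0.24) and C9-S7 at 2.22 Å (bond order 0.39). At the saddle point the two breaking bonds have come 57% of their way on the mean; its class, 408 steps computed alike, has a median of 54%, with eight of ten from 50% to 58%: this step lies at the upper edge of that span, within a point of its end. These steps split at their median reaction energy, +1.1 kcal/mol: the half with the lower reaction energies has its saddle points at a median of 54%, the other half at 55%: within a point of each other: in this class the two halves do not part; this step is of the half with the lower reaction energies. The 87 classes computed alike, cut in three by their median reaction energies: in the most downhill third (-107.9 kcal/mol to -31.5 kcal/mol) the classes' saddle points lie at a median of 27%, in the middle third at 39%, in the third at the uphill end (-9.5 kcal/mol to +39.7 kcal/mol) at 51%; this step's class, at +1.1 kcal/mol, is of the last third; for related steps textbooks know this direction, the more downhill the earlier the saddle point, as the Hammond postulate. On a next step of this step's class allow for 4 points to either side of the class's median: eight of ten or more of its steps lie within that. With the geometries unchanged, a better level, ωB97M-V/def2-TZVP, gives this step a barrier of 31.4 kcal/mol and a reaction energy of +10.5 kcal/mol. In electronic energy the step is therefore uphill, not downhill. At ωB97M-V/def2-TZVP the median reaction energy for this step's class would be about +14 kcal/mol in place of +1.1 kcal/mol.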